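`CC[N+:9](=[CH2:8])[O-:4].C[C:1]#[C:5]Br>>CC[N:9]1[CH2:8][C:5](Br)=[C:1](C)[O:4]1`

`C=CC[N+:9](=[CH2:8])[O-:4].C[C:1]#[C:5]Br>>C=CC[N:9]1[CH2:8][C:5](Br)=[C:1](C)[O:4]1`

One class holds both reactions shown: taken from left to right as drawn, either one is a 1,3-dipolar cycloaddition of a nitrone to an alkyne.

The single change between the two drawings is the group on N9: the ethyl member carries an ethyl group there, the allyl member an allyl group. On the left-hand side of each member stand two separate molecules. One is the nitrone, in which N9 bears a formal positive charge and is doubly bonded to the methylene carbon C8 and singly bonded to O4, which bears a formal negative charge. The other, common to both members, is an alkyne with a triple bond C5-C1, a methyl group on C1 and a bromine atom on C5. On the right-hand side of each member stands one neutral molecule with a five-membered ring running N9, C8, C5, C1, O4 and back to N9. The right-hand side has two bonds that the left-hand side lacks: C8-C5 forms and O4-C1 forms. C8-N9 drops to a single bond, and C5-C1 is a double bond on the right-hand side. No bond is gone entirely; the formal charges on N9 and O4 are gone. The changed group sits directly on N9 on both sides, an atom whose bonds change: on the nitrone nitrogen at the left, on the ring nitrogen at the right.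

Reaction energies are ranked with their signs, the more negative being the lower, and not ranked at 1.0 kcal/mol or less apart; right-hand side less left-hand side, taken between the separate, relaxed molecules of the two sides: that is either member's reaction energy; the same structures, those optimised in the gas phase, are used in both media; only the medium changes; the reaction energies stay electronic and at B3LYP-D3(BJ)/def2-SVP.

The ethyl member's reaction energy in the gas phase amounts to -55.0 kcal/mol, the allyl member's to -56.1 kcal/mol, so that the allyl member lies 1.1 kcal/mol lower.

In a conductor-like polarizable continuum model of acetonitrile the reaction energy of the ethyl member is -50.5 kcal/mol and that of the allyl member -51.7 kcal/mol; the two differ by 1.2 kcal/mol, with the allyl member the lower.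

Subtracting the ethyl member's reaction energy from the allyl member's gives the energy of a formal exchange: the allyl member's reaction forwards, the ethyl member's backwards.

Between the gas phase and the conductor-like model of acetonitrile the shifts in reaction energy are +4.5 kcal/mol for the ethyl member, +4.4 kcal/mol for the allyl member; the difference reads -1.1 kcal/mol in the gas phase and -1.2 kcal/mol in the conductor-like model of acetonitrile and so changes by 0.1 kcal/mol.

From 461 reactions of this class 482 pairs were formed and counted: the median sizes are 5.3 kcal/mol for the shift of a reaction energy and 0.4 kcal/mol for the change of a difference; in eight pairs out of ten the change stays at 0.9 kcal/mol or less; for the 315 pairs that can be ranked in the gas phase, the ranking in the conductor-like model of acetonitrile is the same in 285, reversed in none and too close to call in 30; the pairs counted for the class include this pair.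

Given a further pair from this class, take the difference as it stands in the gas phase and use that value in the conductor-like model of acetonitrile: eight pairs out of ten stay within 0.9 kcal/mol; the lower member stays the lower in 285 of 315 pairs that can be ranked; a difference changes by 0.4 kcal/mol in the median, a reaction energy on its own shifts by 5.3 kcal/mol: at least twice as much; the counts compare one setting with the other and give no verdict on the continuum model.

The rule, applied to this pair, misses by 0.1 kcal/mol, within the 0.9 kcal/mol allowed; in the gas phase as in the conductor-like model of acetonitrile, the lower reaction energy belongs to the allyl member.

How often such an estimate holds was counted on some computed cases of the class; for further cases it may hold less often.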